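Right, what is on the page? One partner is `[BH3-:2][NH3+:7]`. Its boron, B2, is bonded to its nitrogen, N7. B2 carries a formal negative charge and three hydrogens, and H2 is one of them. N7 carries a formal positive charge and three hydrogens as well, and H7 is one of those. The other partner is `N#Cc1cccc(C[CH:4]=[O:6])c1`. I read a benzene ring with a cyano group on it. Meta to that group sits a methylene, and the methylene leads to the aldehyde carbon C4. C4 holds one hydrogen and a double bond to O6. The cyano group stands apart from the reacting atoms, and the drawing leaves it unchanged in the product.

Now the products. I write them down: `[BH2:2][NH2:7]` and `N#Cc1cccc(C[CH2:4][OH:6])c1`. The formal charges on B2 and N7 are gone. H2 comes from boron and goes to carbon. H7 comes from nitrogen and goes to oxygen. So H2-C4 forms and H7-O6 forms. B2-H2 breaks and H7-N7 breaks. C4-O6 drops to a single bond. All of this happens in the same step.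

What is open? I ask three things. Where on the path does the transition state lie? How high is it? Do the two bonds at H7 change together or one after the other?

I fix my terms now. Throughout, the level is B3LYP-D3(BJ)/def2-SVP in the gas phase and the energies are given in electronic energy, unless something else is named; a barrier is counted from the complex of the two partners. The bond orders are of Wiberg's kind, in the IAO basis.

I start with the place of the transition state. The transition state lies at 44% of the stretch of the path in which the bonds change. Judged by how far the bond changes have come, the transition state is early.

Now I stop on the climb and look at the four bonds that hold the two moving hydrogens. At 44% of the stretch of the path in which the bonds change the electronic energy at B3LYP-D3(BJ)/def2-SVP in the gas phase is 8.4 kcal/mol above the complex of the two partners, with H7-O6 at 1.38 Å (bond order 0.28), H2-C4 at 1.38 Å (0.43), H7-N7 at 1.14 Å (0.61), B2-H2 at 1.38 Å (0.51). How high is the climb? It comes out as a barrier of 8.4 kcal/mol in electronic energy above the complex of the two partners at B3LYP-D3(BJ)/def2-SVP in the gas phase. Beside it stands a barrier of 12.8 kcal/mol in electronic energy above the complex of the two partners at ωB97M-V/def2-TZVP//B3LYP-D3(BJ)/def2-SVP in the gas phase.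

I take H2 and its two bonds. B2-H2 and H2-C4 are about equally far along at the transition state. I hold H2-C4 against the two bonds at H7. H2-C4 is further along than H7-O6 at the transition state, and at the transition state, H7-N7 is less advanced than H2-C4. Now H7 and its own two bonds. H7-O6 and H7-N7 are about equally far along at the transition state.

I follow those two along the whole stretch. H7-O6 reaches half of its change at 51% of the stretch of the path in which the bonds change, and H7-N7 reaches half of its change at 52% of that stretch. Do they move as a pair? Along the path H7-O6 and H7-N7 change together. How many stages does the whole path have? The path has a single stage.

Then I go on toward the product end. The same four bonds are what I look at there, the two new ones at O6 and C4 and the two old ones at N7 and B2. At 96% of the stretch of the path in which the bonds change the electronic energy at B3LYP-D3(BJ)/def2-SVP in the gas phase is 12.9 kcal/mol below the complex of the two partners, with H7-O6 at 0.98 Å (bond order 0.78), H2-C4 at 1.11 Å (0.88), H7-N7 at 1.84 Å (0.09), B2-H2 at 1.95 Å (0.06).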